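The reactant end of the path has two molecules, the azide `FC(F)(F)c1ccc([N:7]=[N+:4]=[N-:1])cc1` and the alkyne `FC(F)C[C:5]#[CH:6]`. In the azide the three nitrogens form a chain, N7, N4, N1. N7 carries the benzene ring, and the trifluoromethyl group stands on that ring para to N7. N4 bears the formal positive charge and N1 the formal negative charge. In the alkyne C5 and C6 are joined by the triple bond. C6 is the terminal carbon and bears a hydrogen, while C5 bears a methylene group, which in turn carries a difluoromethyl end.

The reaction as drawn is `FC(F)(F)c1ccc([N:7]=[N+:4]=[N-:1])cc1.FC(F)C[C:5]#[CH:6]>>FC(F)C[c:5]1[n:7](-c2ccc(C(F)(F)F)cc2)[n:4][n:1][cH:6]1`. The step drawn here, read from left to right, is a 1,3-dipolar cycloaddition of an azide to an alkyne. Two bonds form, N7-C5 and N1-C6, so each end of the azide chain is joined to one carbon of the alkyne. Four atoms carry these new bonds, N7 and N1 at the ends of the chain, C5 and C6 in the alkyne. The product `FC(F)C[c:5]1[cH:6][n:1][n:4][n:7]1-c1ccc(C(F)(F)F)cc1` has a five-membered ring of three nitrogens and two carbons. In that ring N7 keeps the benzene ring and C5 keeps the side chain, these two ring atoms are neighbours, and C6 keeps its hydrogen. N7-N4 and N4-N1 are drawn as double bonds in the azide and as ring bonds in the product, and C5-C6 is drawn as a triple bond in the alkyne and as a ring bond in the product. The structures leave open how high the climb is and where on the path the transition state stands.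

Unless something else is named, an energy here is an electronic energy at B3LYP-D3(BJ)/def2-SVP in the gas phase and a barrier is counted from the complex of the two partners. By bond order is meant the Wiberg bond order in the IAO basis, by charge the IAO charge. The path has a single stage. Where does the transition state lie? 29% of the stretch of the path in which the bonds change lies before the transition state. How far have the bond changes come at that point? Judged by how far the bond changes have come at the transition state, 23% on average (under 40% early, over 60% late), the transition state is early; the per cent of the stretch says where it lies on the way, which is another measure. How high is the climb? The calculation arrives at a barrier that comes to 20.7 kcal/mol above the complex of the two partners, in electronic energy at B3LYP-D3(BJ)/def2-SVP in the gas phase, beside a barrier that comes to 25.7 kcal/mol above the complex of the two partners, in electronic energy at ωB97M-V/def2-TZVP//B3LYP-D3(BJ)/def2-SVP in the gas phase.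

The atoms to look at on the path are N7 and C5, and N1 and C6. For these two pairs, at 24% of the stretch of the path in which the bonds change, the electronic energy at B3LYP-D3(BJ)/def2-SVP in the gas phase is 20.4 kcal/mol above the complex of the two partners, with N7-C5 at 2.31 Å (bond order 0.20), N1-C6 at 2.16 Å (0.27). Then, for the same atoms, at 99% of that stretch the energy is -51.0 kcal/mol, with N7-C5 at 1.47 Å (bond order 1.14), N1-C6 at 1.38 Å (1.30). From the point at 99% of that stretch the energy has 11.5 kcal/mol yet to fall to the minimum at the product end of the path. The step has a reaction energy of -62.5 kcal/mol between the minima at the two ends of the path, in electronic energy at B3LYP-D3(BJ)/def2-SVP in the gas phase.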